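Let's begin at the reactant end of the path, with the anion exactly as it is drawn on the left of this reaction: `Fc1ccc([C:1]2([C:2](=[O:3])[N-:9][Br:5])CCC2)cc1>>Fc1ccc([C:1]2([N:9]=[C:2]=[O:3])CCC2)cc1.[Br-:5]`. The step drawn here, read from left to right, is a Hofmann rearrangement of an N-haloamide anion to an isocyanate and a halide ion. Take the left side atom by atom. The anion holds a four-membered carbon ring and a benzene ring with a fluorine on it. C1 is a member of the first of these rings, carries the second as a substituent, and is also bonded to C2. C2 is a carbonyl carbon, with a double bond to O3 and a single bond to N9. N9 carries the formal negative charge and a single bond to Br5.

Now the right side. There you find `[O:3]=[C:2]=[N:9][C:1]1(c2ccc(F)cc2)CCC1` and the bromide ion `[Br-:5]`. Compare the two sides and count what must change. C1-N9 forms, C1-C2 breaks and N9-Br5 breaks, and C2-N9 rises to a double bond. Read across the arrow, the ring carbon C1 leaves C2 and ends up on N9, while the bromine goes away as bromide, taking the negative charge with it.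

So much for the drawing. Now the numbers, and first what they stand for. Unless something else is named, an energy here is an electronic energy at B3LYP-D3(BJ)/ma-def2-SVP (with p functions on hydrogen) in a conductor-like polarizable continuum model of water and a barrier is counted from the minimum at the reactant end of the path; the geometries were optimised in that medium too. The bond orders are of Wiberg's kind, in the IAO basis and the charges are IAO charges. The path runs in one stage.

Where does the transition state lie? The transition state is reached at 33% of the stretch of the path in which the bonds change. Keep your eye on the three bonds at that spot, C1-N9, C1-C2 and N9-Br5. In the calculation, 33% into the stretch of the path in which the bonds change, the electronic energy at B3LYP-D3(BJ)/ma-def2-SVP (with p functions on hydrogen) in a conductor-like polarizable continuum model of water stands at 13.3 kcal/mol above the minimum at the reactant end of the path; C1-N9 is 2.22 Å long (bond order 0.20), C1-C2 is 1.81 Å long (0.50), N9-Br5 is 2.51 Å long (0.35). How high is that climb? The calculation finds a barrier that comes to 13.3 kcal/mol above the minimum at the reactant end of the path, in electronic energy at B3LYP-D3(BJ)/ma-def2-SVP (with p functions on hydrogen) in a conductor-like polarizable continuum model of water. Beside it stands a barrier that comes to 18.9 kcal/mol above the minimum at the reactant end of the path, in electronic energy at ωB97M-V/def2-TZVP//B3LYP-D3(BJ)/ma-def2-SVP (with p functions on hydrogen) in a conductor-like polarizable continuum model of water.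

How far have the three bonds come at that point? Early or late is judged here by the bond orders: on average the three forming and breaking bonds have come 41% of their way at the transition state (early under 40%, late over 60%), which makes it central; the place on the way, in per cent of the stretch, is a second measure. Do they change together or one after the other? Along the path N9-Br5 changes before C1-N9, and along the path C1-N9 lags behind C1-C2. Which of them has come furthest at the transition state? At the transition state, N9-Br5 is further along than C1-N9, and at the transition state, N9-Br5 is further along than C1-C2.

Now go on along the path, and watch C1-N9 and C1-C2 again. On the computed path, 77% into the stretch of the path in which the bonds change, the electronic energy at B3LYP-D3(BJ)/ma-def2-SVP (with p functions on hydrogen) in a conductor-like polarizable continuum model of water stands at 16.2 kcal/mol below the minimum at the reactant end of the path; C1-N9 is 1.72 Å long (bond order 0.69), C1-C2 is 2.15 Å long (0.09), N9-Br5 is 3.03 Å long (0.01). From the point at 77% of that stretch the energy has 27.2 kcal/mol yet to fall to the minimum at the product end of the path. The step as drawn carries a reaction energy of -43.4 kcal/mol between the minima at the two ends of the path, in electronic energy at B3LYP-D3(BJ)/ma-def2-SVP (with p functions on hydrogen) in a conductor-like polarizable continuum model of water.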